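In the step `C/[N:2]=[CH:5]/[CH-:9][N+:4]#[C:7]c1ccc(C#N)cc1>>C[n:2]1[cH:5][cH:9][n:4][c:7]1-c1ccc(C#N)cc1`, a methyl group sits on N2 and a para-cyanophenyl group sits on C7. As drawn, from left to right, this step is a ring closure of a C-imidoyl nitrile ylide to an imidazole. The reactant is an open-chain neutral molecule with two formal charges, and its chain runs from N2 through C5, C9 and N4 to C7. N2 is double-bonded to C5, which carries one hydrogen. C9 also carries one hydrogen and bears the formal negative charge. N4 bears the formal positive charge and is triple-bonded to C7. In the reactant, N2 has the methyl group and C5 as its neighbours, while C7 has N4 and the aryl carbon. The product is an imidazole, a five-membered ring of N2, C5, C9, N4 and C7 with no formal charges. In it, C7 stands between the two ring nitrogens, and N4 carries no substituent. C7-N2 is the one new bond, and no bond breaks as drawn. With the ring written in localised bonds, C5-N2 drops to a single bond, C9-C5 rises to a double bond, and C7-N4 drops to a double bond. Reaction energies are differences between the reactant and the product, each at its lowest located minimum; the geometries come from B3LYP-D3(BJ)/def2-SVP and stay the same at both levels; electronic energies in the gas phase are used throughout. From B3LYP-D3(BJ)/def2-SVP to ωB97M-V/def2-TZVP this step's reaction energy goes from -58.7 kcal/mol to -67.9 kcal/mol; the shift is -9.2 kcal/mol. Over 77 counted steps of this class, the median shift is -7.2 kcal/mol and eight of ten fall between -8.3 kcal/mol and -6.1 kcal/mol; this step, one of those counted, lies under that span. For a further step in this class, take 7.2 kcal/mol off its reaction energy at B3LYP-D3(BJ)/def2-SVP to estimate the one at ωB97M-V/def2-TZVP, allowing 1.1 kcal/mol, as far as that span reaches from the median; what the margin covers is the shift's spread among the counted steps, not the error of either level. For this step the rule yields -58.7 kcal/mol less 7.2 kcal/mol, that is -65.9 kcal/mol; the value computed at ωB97M-V/def2-TZVP is -67.9 kcal/mol; the two values lie 2.0 kcal/mol apart, outside the margin; without the median shift the two values lie 9.2 kcal/mol apart.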